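In `[N-:7]=[N+:2]=[O:4].COC(OC)[C:9]#[C:6]C>>COC(OC)[c:9]1[n:7][n:2][o:4][c:6]1C`, the two alkyne carbons carry different groups: C9 bears a dimethoxymethyl group and C6 bears a methyl group. As drawn, from left to right, this step is a 1,3-dipolar cycloaddition of nitrous oxide to an alkyne. Two molecules stand on the left side. The first, `[N-:7]=[N+:2]=[O:4]`, is a chain of three atoms, N7, N2 and O4, drawn with a negative formal charge on the terminal N7, a positive formal charge on the central N2 and no formal charge on the terminal O4. The second, `C[C:6]#[C:9]C(OC)OC`, is an internal alkyne whose triple bond C6-C9 lies between the methyl group and the carbon that holds two methoxy groups. One neutral molecule stands on the right side: `COC(OC)[c:9]1[n:7][n:2][o:4][c:6]1C`, an oxadiazole, a five-membered ring in which the chain from nitrous oxide is closed by the two carbons from the alkyne. Every atom of both reactants reappears in this product. Two bonds form. N7-C9 is a new bond that joins the nitrogen end of the chain to the carbon bearing the dimethoxymethyl group. O4-C6 is a new bond that joins the oxygen end to the carbon bearing the methyl group. In a drawing of the ring with localised bonds, O4-N2 drops to a single bond and C6-C9 drops to a double bond. The formal charges on N7 and N2 are gone from the product as drawn.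

In this class two molecules become one; a reaction energy here is the product side's energy less the reactant side's, taken between the separate, relaxed molecules of the two sides; geometries, harmonic frequencies and energies are all computed at B3LYP-D3(BJ)/def2-SVP in the gas phase; 298.15 K, every species an ideal gas at 1 atm; the entropy term means minus the temperature times the entropy of the product side less that of the reactant side, so lost entropy shows as a plus. For this step the calculation gives a reaction energy of -47.3 kcal/mol in electronic energy and of -32.0 kcal/mol in free energy: its correction is +15.3 kcal/mol. By itself the entropy term is +13.3 kcal/mol: of two molecules' translation and rotation only one molecule's is left in the product; the rest of the correction, +2.0 kcal/mol, is zero-point energy and thermal enthalpy. Class aside, over 30,148 computed steps in which two molecules become one, none larger than 28 non-hydrogen atoms, the correction has a median of +18.1 kcal/mol, and four in five lie between +16.0 kcal/mol and +19.8 kcal/mol; a step of an unknown class can go by the rule by the count of molecules: add 18.1 kcal/mol to its electronic reaction energy, with a margin of 2.1 kcal/mol. The margin is too narrow for some kinds of joining, though, whose correction is only about 15 kcal/mol. Among 119 counted steps of this class the median correction is +15.0 kcal/mol; +14.5 kcal/mol to +16.3 kcal/mol holds four in five; the step told here stands inside that range. The class's rule gives a further step's reaction energy in free energy as its electronic reaction energy plus 15.0 kcal/mol, and its margin is 1.3 kcal/mol, and at least four in five of the counted corrections lie that near the median; a margin here is on the correction alone, not on the reaction energy's own accuracy. Here the rule by the count of molecules yields -29.2 kcal/mol and the calculation -32.0 kcal/mol: a gap of 2.8 kcal/mol, outside that rule's margin of 2.1 kcal/mol. The class's rule on this step: -47.3 kcal/mol plus 15.0 kcal/mol gives -32.3 kcal/mol, which lies 0.3 kcal/mol from the computed -32.0 kcal/mol, inside the class's margin of 1.3 kcal/mol; on this step the class's rule is the closer of the two.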